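`O=S(=O)(c1ccccc1)[N:1]=[N+:2]=[N-:7].N#CC[CH:3]=[CH2:6]`

Student: Which number is the barrier of this step, when one saddle point can be quoted in so many ways?

Tutor: Begin with the five atoms of the ring in which the bonds change: N1, N2 and N7 of the azide, C3 and C6 of the alkene. The reaction as drawn is `O=S(=O)(c1ccccc1)[N:1]=[N+:2]=[N-:7].N#CC[CH:3]=[CH2:6]>>N#CC[C@H:3]1[N:1](S(=O)(=O)c2ccccc2)[N:2]=[N:7][CH2:6]1`. N1 carries the phenylsulfonyl group, C3 carries the cyanomethyl chain, and C6 is the methylene end. Two bonds form, N1-C3 and N7-C6, and the product has a ring of five atoms. N1-N2 drops to a single bond, and C3-C6 drops to a single bond.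

The step drawn here, read from left to right, is a 1,3-dipolar cycloaddition of an azide to an alkene.

How high is the pass that these atoms cross, and how does the number move when the kind of energy, the method or the medium is changed? Barriers are counted from the separated molecules; unless something else is named they are given in electronic energy, in the gas phase, at ωB97M-V/def2-TZVP//B3LYP-D3(BJ)/def2-SVP. The step has a 17.6 kcal/mol barrier in electronic energy above the separated molecules at ωB97M-V/def2-TZVP//B3LYP-D3(BJ)/def2-SVP in the gas phase.

Take the kinds of energy one at a time. Next to the bare figure stands an 18.9 kcal/mol barrier in electronic energy with zero-point energy above the separated molecules at ωB97M-V/def2-TZVP//B3LYP-D3(BJ)/def2-SVP in the gas phase. Enthalpy brings an 18.2 kcal/mol barrier in enthalpy above the separated molecules at ωB97M-V/def2-TZVP//B3LYP-D3(BJ)/def2-SVP in the gas phase. The harmonic free energy brings a 32.2 kcal/mol barrier in free energy (harmonic, 1 atm) above the separated molecules at ωB97M-V/def2-TZVP//B3LYP-D3(BJ)/def2-SVP in the gas phase. Treating the low modes after Grimme gives a 33.0 kcal/mol barrier in free energy (low modes after Grimme, 1 atm) above the separated molecules at ωB97M-V/def2-TZVP//B3LYP-D3(BJ)/def2-SVP in the gas phase.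

The standard state is the reference concentration or pressure assigned to each dissolved species when its free energy is counted. For the harmonic free energy at the other standard state, the step has a 30.3 kcal/mol barrier in free energy (harmonic, 1 M) above the separated molecules at ωB97M-V/def2-TZVP//B3LYP-D3(BJ)/def2-SVP in the gas phase. With the Grimme treatment at that standard state, it has a 31.1 kcal/mol barrier in free energy (low modes after Grimme, 1 M) above the separated molecules at ωB97M-V/def2-TZVP//B3LYP-D3(BJ)/def2-SVP in the gas phase.

What happens when the geometries stay and the method is replaced? With the saddle point and the minima on both sides kept as optimised at B3LYP-D3(BJ)/def2-SVP, the barrier in electronic energy above the separated molecules in the gas phase comes to 9.7 kcal/mol at B3LYP-D3(BJ)/def2-SVP, 14.5 kcal/mol at B3LYP-D3(BJ)/def2-TZVP, 15.5 kcal/mol at M06-2X/6-311+G(d,p), 14.1 kcal/mol at PBE0-D3(BJ)/def2-TZVP and 17.6 kcal/mol at ωB97M-V/def2-TZVP. Each of these methods can then be set beside the number from the geometry's own method. Set against B3LYP-D3(BJ)/def2-SVP, B3LYP-D3(BJ)/def2-TZVP//B3LYP-D3(BJ)/def2-SVP raises the barrier, counted from the separated molecules, by 4.8 kcal/mol, both in electronic energy in the gas phase. Set against B3LYP-D3(BJ)/def2-SVP, M06-2X/6-311+G(d,p)//B3LYP-D3(BJ)/def2-SVP raises the barrier, counted from the separated molecules, by 5.8 kcal/mol, both in electronic energy in the gas phase. Set against B3LYP-D3(BJ)/def2-SVP, PBE0-D3(BJ)/def2-TZVP//B3LYP-D3(BJ)/def2-SVP raises the barrier, counted from the separated molecules, by 4.4 kcal/mol, both in electronic energy in the gas phase.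

The medium comes last, with two continuum models for each of two solvents. For one solvent, going from the gas phase to a conductor-like polarizable continuum model of acetonitrile at B3LYP-D3(BJ)/def2-SVP, in electronic energy, raises the barrier, counted from the separated molecules, by 2.3 kcal/mol, and going from the gas phase to the SMD (solvation model based on density) continuum model of acetonitrile at B3LYP-D3(BJ)/def2-SVP, in electronic energy, moves the barrier, counted from the separated molecules, by 0.5 kcal/mol, which counts as about the same. For the other, going from the gas phase to a conductor-like polarizable continuum model of toluene at B3LYP-D3(BJ)/def2-SVP, in electronic energy, raises the barrier, counted from the separated molecules, by 1.3 kcal/mol, and going from the gas phase to the SMD (solvation model based on density) continuum model of toluene at B3LYP-D3(BJ)/def2-SVP, in electronic energy, moves the barrier, counted from the separated molecules, by 0.1 kcal/mol, which counts as about the same.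

Where does the step lead once the ring has closed? The step shows a -19.1 kcal/mol reaction energy in electronic energy between the minima at the two ends of the path at B3LYP-D3(BJ)/def2-SVP in the gas phase. The calculation also gives a -23.3 kcal/mol reaction energy in electronic energy between the minima at the two ends of the path at ωB97M-V/def2-TZVP//B3LYP-D3(BJ)/def2-SVP in the gas phase.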